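`C/[CH:4]=[N+:9](/C)[O-:5].FC(F)(F)[N:1]=[CH2:3]>>C[C@@H:4]1[N:9](C)[O:5][CH2:3][N:1]1C(F)(F)F`

`C=C/[CH:4]=[N+:9](/C)[O-:5].FC(F)(F)[N:1]=[CH2:3]>>C=C[C@@H:4]1[N:9](C)[O:5][CH2:3][N:1]1C(F)(F)F`

The pair shown is made of two reactions of a single class: each time, from left to right as drawn, a 1,3-dipolar cycloaddition of a nitrone to an imine.

Both reactions share one imine on the left-hand side: its nitrogen N1 bears the trifluoromethyl group and is double-bonded to the methylene carbon C3. Beside it stands a nitrone in each case, in which C4 is double-bonded to the positively charged N9, and N9 carries a methyl group and the negatively charged oxygen O5. The right-hand side of each reaction is a single neutral molecule with a ring of five atoms, running from C4 through N9, O5, C3 and N1 back to C4. Two bonds are new there: C4-N1 and O5-C3 form. The double bonds C4-N9 and N1-C3 each drop to a single bond, and the formal charges on N9 and O5 are gone. The one group that is changed sits on C4: the methyl member has a methyl group at this position, and the vinyl member has a vinyl group. On the left-hand side, C4 is the nitrone carbon, an atom whose bonds change, and the group stands directly on it. On the right-hand side, the group stands on the same atom, now the ring carbon bonded to N1 and N9.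

Right-hand side less left-hand side, taken between the separate, relaxed molecules of the two sides: that is either member's reaction energy; the reaction energies compared are electronic ones, from the single level B3LYP-D3(BJ)/def2-SVP; reaction energies are ranked with their signs, the more negative being the lower, and not ranked at 1.0 kcal/mol or less apart; structures are not part of the comparison: reactants and products are the gas-phase ones in both media.

Taken in the gas phase, the reaction energy is -28.3 kcal/mol in the methyl member's case and -21.2 kcal/mol in the vinyl member's: a difference of 7.1 kcal/mol, and the methyl member lies lower.

In a conductor-like polarizable continuum model of acetonitrile the reaction energy of the methyl member is -22.6 kcal/mol and that of the vinyl member -16.2 kcal/mol: the methyl member is lower in reaction energy by 6.4 kcal/mol.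

Subtracting the methyl member's reaction energy from the vinyl member's gives the energy of a formal exchange: the vinyl member's reaction forwards, the methyl member's backwards.

Putting the conductor-like model of acetonitrile in place of the gas phase shifts the methyl member's reaction energy by +5.7 kcal/mol and the vinyl member's by +5.0 kcal/mol; the difference was +7.1 kcal/mol and becomes +6.4 kcal/mol: a change of 0.7 kcal/mol.

The count for this class covers 30 pairs built from 44 reactions: a reaction energy shifts by 4.7 kcal/mol in the median, a difference by 0.4 kcal/mol (sizes only); eight in ten differences change by 0.8 kcal/mol at most; a lower member is named in the gas phase in 23 pairs; in the conductor-like model of acetonitrile that member stays lower in 21, gives way in none, and the call is too close in 2; the pairs counted for the class include this pair.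

For a pair of the class that was not counted, take the difference in the conductor-like model of acetonitrile to be its value in the gas phase: within 0.8 kcal/mol of that value eight times out of ten; in 21 of the 23 ranked pairs the lower member stays the same; for a single reaction energy the median shift is 4.7 kcal/mol: at least twice a difference's 0.4 kcal/mol; the accuracy of the continuum model is not what these counts test.

Held against that rule, this pair's difference changes by 0.7 kcal/mol, within the rule's 0.8 kcal/mol; and the methyl member keeps the lower reaction energy from the gas phase to the conductor-like model of acetonitrile.

How often such an estimate holds was counted on some computed cases of the class; for further cases it may hold less often.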